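`CO[C:2]1=[CH:1][C@H:8]2[O:4][C:11](=O)[C@@H:10]1[C:9](SC)=[C:7]2C>>CO[c:2]1[cH:1][cH:8][c:7](C)[c:9](SC)[cH:10]1.O=[C:11]=[O:4]`

`CO[C:2]1=[CH:1][C@H:8]2[O:4][C:11](=O)[C@@H:10]1[C:9](OC)=[C:7]2C>>CO[c:2]1[cH:1][cH:8][c:7](C)[c:9](OC)[cH:10]1.O=[C:11]=[O:4]`

Read from left to right, both reactions drawn here are of one class: each is a retro-Diels-Alder loss of carbon dioxide from the bicyclic adduct of a 2-pyrone and an alkyne.

Same in both: the methylthio member and the methoxy member start from one bicyclic skeleton, with bridgeheads C8 and C10 joined by three two-atom bridges. One bridge is C1 and C2, a double bond with a methoxy group on C2. Another is C7 and C9, a second double bond with a methyl group on C7. The third is O4 and C11, the lactone link, with C11 as the carbonyl carbon. The drawn bond changes are shared too: C10-C11 breaks and C8-O4 breaks, and no two atoms that were apart become bonded. O4-C11 rises to a double bond, so the lactone bridge departs as carbon dioxide. The carbons C1, C2, C7, C8, C9 and C10 form the benzene ring of the other product. That ring carries the methoxy group on C2, the methyl group on C7 and the varied group on C9. The one change between the reactions is that group on C9: methylthio in the methylthio member, methoxy in the methoxy member. Neither breaking bond touches C9. It is bonded to the bridgehead C10, so the group sits next to an atom that loses a bond.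

The zero of both barriers is the reactant at its lowest located minimum; every barrier below is computed at B3LYP-D3(BJ)/def2-SVP in the gas phase; a gap is called only where it is larger than 1.0 kcal/mol; both kinds of energy are computed on one set of geometries, optimised at B3LYP-D3(BJ)/def2-SVP, with the harmonic frequencies from there; a zero-point-corrected energy holds the electronic energy and the zero-point energy of the harmonic vibrations.

In electronic energy the calculation gives 12.1 kcal/mol for the methylthio member and 9.8 kcal/mol for the methoxy member; the methoxy member's is the lower by 2.3 kcal/mol.

In the zero-point-corrected energy the barrier is 10.7 kcal/mol for the methylthio member and 8.4 kcal/mol for the methoxy member, a gap of 2.3 kcal/mol with the methoxy member as the lower.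

With the change of the kind of energy the methylthio member's barrier moves by -1.4 kcal/mol and the methoxy member's by -1.4 kcal/mol: taken as the methoxy member's barrier less the methylthio member's, the gap is -2.3 kcal/mol before the change and after, the same to the tenth.

With 329 pairs of 247 reactions of this class counted, the sizes of the moves have these medians: 1.7 kcal/mol for a barrier, 0.1 kcal/mol for a gap; for eight of ten gaps the move is 0.2 kcal/mol or less; taken over the 129 pairs whose gap is called in electronic energy: the same order in the zero-point-corrected energy in 123, the other order in none, too close to call in 6; the class's count takes in this pair too.

Should a further pair of this class come up, the gap in electronic energy carries over to the zero-point-corrected energy as it is, within 0.2 kcal/mol in eight cases of ten; the barriers themselves move at least twice as far: 1.7 kcal/mol in the median against 0.1 kcal/mol; none of these numbers says how accurate the harmonic treatment is.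

This pair's gap moves by 0.0 kcal/mol, within the allowance of 0.2 kcal/mol; and the order stands: the lower barrier is the methoxy member's in electronic energy and in the zero-point-corrected energy.

How often such an estimate holds was counted on some computed cases of the class; for further cases it may hold less often.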